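Start with what hangs on the five-membered ring of `COC(=O)[C:4]1=[C:5](N(C)C(C)=O)[N:8](C)[C:10](=[O:7])[C:9]1=[O:3]`. C4 carries a methyl ester group. C5, joined to C4 by the ring's carbon-carbon double bond, carries an amide nitrogen, and that nitrogen has a methyl group and an acetyl group on it. N8 is the ring nitrogen. It has a methyl group of its own and is joined to C5 on one side and to C10 on the other. C10 is the ring's amide carbonyl carbon, with O7 on it. C9, next door, is a ketone carbon with O3 on it, and it closes the ring by its bond to C4. The reaction as drawn is `COC(=O)[C:4]1=[C:5](N(C)C(C)=O)[N:8](C)[C:10](=[O:7])[C:9]1=[O:3]>>COC(=O)[C:4](/[C:5](N(C)C(C)=O)=[N:8]/C)=[C:9]=[O:3].[C-:10]#[O+:7]`. As drawn, from left to right, this step is a loss of carbon monoxide from a pyrrole-2,3-dione to an imidoylketene.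

Two bonds break, N8-C10 and C10-C9, and C10 is the atom they share. That carbon departs with O7 and nothing else, and the C10-O7 bond rises to the triple bond of carbon monoxide. With both bonds gone the ring is open. No new bond appears between atoms that were unbonded in the reactant, and no hydrogen moves. The ester group on C4 and the amide group on C5 stay as drawn, with none of their bonds on the list of changes. The remaining changes run along the chain of N8, C5, C4 and C9. N8-C5 rises to a double bond, which gives a new imine with the methyl group on its nitrogen. C4-C5 drops to a single bond. C9-C4 rises to a double bond, and C9 now bears double bonds to both C4 and O3, the new ketene unit.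

Both barriers are electronic energies in the gas phase, counted from the reactant at its lowest located minimum, on geometries from B3LYP-D3(BJ)/def2-SVP. This step's barrier reads 44.1 kcal/mol at B3LYP-D3(BJ)/def2-SVP and 39.6 kcal/mol at B3LYP-D3(BJ)/def2-TZVP, a move by -4.5 kcal/mol. For that change the class's median is -4.9 kcal/mol over 84 steps computed alike; eight of ten lie between -5.8 kcal/mol and -4.6 kcal/mol; this step lies over the upper end of that span. What to allow for on a next step of this class computed alike: 0.9 kcal/mol around the barrier at B3LYP-D3(BJ)/def2-SVP with the class's median added, as in eight of ten or more of these steps. For this step the sum is 39.2 kcal/mol and the barrier at B3LYP-D3(BJ)/def2-TZVP 39.6 kcal/mol: 0.4 kcal/mol apart, within the allowance.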